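Question: for the addition of `CN(C)C(=O)[CH:6]=[N+:1]=[N-:7]` to `C[C:2]1=[CH:4]C1`, how high is the barrier, how long are the two new bonds at the transition state, and where along the way does that transition state lie?

The forecaster could see the drawn structures, the list of bonds that change, the level of theory and the medium. It could see no energy, no length and no bond order from the calculation. What the drawings show is this. Partner A is `CN(C)C(=O)[CH:6]=[N+:1]=[N-:7]`, which bears N1, C6 and N7, and partner B is `C[C:2]1=[CH:4]C1`, which bears C2 and C4. In partner A the carbon C6 carries the dimethylamide group and is joined to N1, which in turn is joined to the terminal nitrogen N7. In partner B the carbons C2 and C4 share the double bond of a three-membered ring, and C2 carries a methyl group while C4 carries a hydrogen. Two bonds form: C6-C4 closes between the two carbons, and N7-C2 closes between the terminal nitrogen and the methyl-bearing carbon. The product `CN(C)C(=O)[C@@H]1N=N[C@@]2(C)C[C@@H]12` holds a new five-membered ring fused to the old three-membered one.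

From these structures the forecaster reasoned that both new bonds would be partly made in a single transition state. It reasoned that the carbon-carbon contact should be the shorter of the two, because it goes to the unsubstituted carbon of the double bond. The nitrogen, it thought, would approach the methyl-bearing carbon from a greater distance. The forecaster argued that opening the double bond of the small ring should release much energy. A transition state that comes early on the way was therefore expected. The forecaster assumed that the same release, with a reactive dipole, should keep the barrier low.

Now to the optimised saddle point, where the reacting atoms form a ring of five atoms, with the amide carbonyl group s-trans to the reacting C6-N1 double bond. It is characterised by a single imaginary frequency of 476i cm-1. The carbon-carbon contact comes out as C6-C4 at 2.27 Å at the transition state, and the forecast of 2.20 Å for C6-C4 came out 0.07 Å too short, which counts as a hit. For scale, the finished bond has C6-C4 at 1.51 Å at the product end of the path. The nitrogen-carbon contact is found as N7-C2 at 2.35 Å at the transition state. On this distance, the forecast of 2.45 Å for N7-C2 came out 0.10 Å too long, which counts as a hit. The finished bond has N7-C2 at 1.46 Å at the product end of the path.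

The next question is how far the bonding has changed at that point. A word on definitions: charges are IAO charges and bond orders are Wiberg bond orders in the IAO basis, at B3LYP-D3(BJ)/def2-SVP. The saddle point shows a C6-C4 bond order of 0.28 at the transition state and an N7-C2 bond order of 0.23. Within the two partners it shows a C6-N1 bond order of 1.28, a C4-C2 bond order of 1.59 and an N1-N7 bond order of 2.28. Expressed as progress, on average the two forming bonds stand at 26% of their change in bond order. As to the position of the saddle point, the blind forecast that the transition state would be early holds: this is an early transition state. The course of the path is simple: the path runs in one stage. Charge moves between the molecules as well: partner A has given up 0.05 e of charge at the transition state.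

What remains is the energy. The convention is as follows: the level is ωB97M-V/def2-TZVP//B3LYP-D3(BJ)/def2-SVP in the gas phase and the energies are given in electronic energy, unless something else is named; a barrier is counted from the separated molecules. Bringing the two molecules into shape has its price, namely 19.4 kcal/mol of electronic energy to distort partner A into its transition-state shape at B3LYP-D3(BJ)/def2-SVP in the gas phase. The other molecule requires 6.1 kcal/mol of electronic energy to distort partner B into its transition-state shape at B3LYP-D3(BJ)/def2-SVP in the gas phase. Against these costs stands an electronic interaction energy of -14.4 kcal/mol between the two distorted partners at the transition state at B3LYP-D3(BJ)/def2-SVP in the gas phase. The geometry level itself yields a barrier of 11.2 kcal/mol in electronic energy above the separated molecules at B3LYP-D3(BJ)/def2-SVP in the gas phase. The whole step has a reaction energy in electronic energy between the separate, relaxed molecules of the two sides at ωB97M-V/def2-TZVP//B3LYP-D3(BJ)/def2-SVP in the gas phase that comes to -59.7 kcal/mol. The answer to the first part of the question is a barrier of 16.3 kcal/mol in electronic energy above the separated molecules at ωB97M-V/def2-TZVP//B3LYP-D3(BJ)/def2-SVP in the gas phase. The blind forecast of 9.5 kcal/mol for the barrier in electronic energy above the separated molecules at ωB97M-V/def2-TZVP//B3LYP-D3(BJ)/def2-SVP in the gas phase came out 6.8 kcal/mol too low.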